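`c1ccc(C[C:1]([CH2:2][CH2:8][CH:4]=[CH2:6])=[CH2:3])cc1`

The ring in which the bonds change has six atoms at the saddle point, C3, C1, C2, C8, C4 and C6, and its shape there is a boat. The step, as drawn, is `c1ccc(C[C:1]([CH2:2][CH2:8][CH:4]=[CH2:6])=[CH2:3])cc1>>c1ccc(C[C:1](=[CH2:2])[CH2:3][CH2:6][CH:4]=[CH2:8])cc1`.

Start on the left. C1 carries a benzyl group and has a double bond to C3. From C1 a chain of two methylene carbons, C2 and then C8, runs to C4, and C4 has a double bond to C6. Now look to the right. C6-C3 forms and C8-C2 breaks: one new carbon-carbon bond, one lost. In the same step C4-C8 rises to a double bond and C2-C1 rises to a double bond, while C6-C4 drops to a single bond and C1-C3 drops to a single bond. The benzyl group stays on C1. As drawn, from left to right, this step is a Cope rearrangement. The molecules on the two sides of this step are the same, though atoms have changed places: the step is degenerate.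

The saddle point and the minima on both sides were optimised at B3LYP-D3(BJ)/def2-SVP, and every other level here is a single point on those structures. When I read a barrier in a paper, the thing I look for is the level printed beside it. How far does this barrier shift from one level to another, with the structures held as they are? Which way does each shift go? And what does each level give for the energy between the two sides? Unless the sentence names something else, read every energy as electronic energy at B3LYP-D3(BJ)/def2-SVP in the gas phase and every barrier as measured from the reactant at its lowest located minimum.

Begin with the two levels whose names open like that of the geometry's own. Set against B3LYP-D3(BJ)/def2-SVP, B3LYP/6-31G(d)//B3LYP-D3(BJ)/def2-SVP raises the barrier, counted from the reactant at its lowest located minimum, by 2.9 kcal/mol; both barriers are in electronic energy in the gas phase. For the second of that family, set against B3LYP-D3(BJ)/def2-SVP, B3LYP-D3(BJ)/def2-TZVP//B3LYP-D3(BJ)/def2-SVP moves the barrier, counted from the reactant at its lowest located minimum, by 0.7 kcal/mol: the two values count as about the same; both barriers are in electronic energy in the gas phase. Next, a different functional name stands on the same basis set. Here, set against B3LYP-D3(BJ)/def2-SVP, PBE0-D3(BJ)/def2-SVP//B3LYP-D3(BJ)/def2-SVP raises the barrier, counted from the reactant at its lowest located minimum, by 2.2 kcal/mol; both barriers are in electronic energy in the gas phase. The last two levels share a third functional name, one basis set after the other. With the one, set against B3LYP-D3(BJ)/def2-SVP, ωB97X-D/6-311+G(d,p)//B3LYP-D3(BJ)/def2-SVP raises the barrier, counted from the reactant at its lowest located minimum, by 6.6 kcal/mol; both barriers are in electronic energy in the gas phase. With the other, set against B3LYP-D3(BJ)/def2-SVP, ωB97X-D/def2-TZVP//B3LYP-D3(BJ)/def2-SVP raises the barrier, counted from the reactant at its lowest located minimum, by 6.7 kcal/mol; both barriers are in electronic energy in the gas phase.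

Now the barriers themselves, level by level and in that order. One set of structures, the saddle point and the minima on both sides as optimised at B3LYP-D3(BJ)/def2-SVP, gives a barrier in electronic energy above the reactant at its lowest located minimum in the gas phase of 38.9 kcal/mol at B3LYP-D3(BJ)/def2-SVP, 41.8 kcal/mol at B3LYP/6-31G(d), 38.2 kcal/mol at B3LYP-D3(BJ)/def2-TZVP, 41.1 kcal/mol at PBE0-D3(BJ)/def2-SVP, 45.5 kcal/mol at ωB97X-D/6-311+G(d,p) and 45.6 kcal/mol at ωB97X-D/def2-TZVP.

What of the energy between the two sides of the step? At the geometry's own level, the calculation has a reaction energy that comes to 0.0 kcal/mol in electronic energy between the reactant and the product, each at its lowest located minimum at B3LYP-D3(BJ)/def2-SVP in the gas phase. Next in the same order stands a reaction energy that comes to 0.0 kcal/mol in electronic energy between the reactant and the product, each at its lowest located minimum at B3LYP/6-31G(d)//B3LYP-D3(BJ)/def2-SVP in the gas phase, and beside it a reaction energy that comes to 0.0 kcal/mol in electronic energy between the reactant and the product, each at its lowest located minimum at B3LYP-D3(BJ)/def2-TZVP//B3LYP-D3(BJ)/def2-SVP in the gas phase. The list runs on with a reaction energy that comes to 0.0 kcal/mol in electronic energy between the reactant and the product, each at its lowest located minimum at PBE0-D3(BJ)/def2-SVP//B3LYP-D3(BJ)/def2-SVP in the gas phase. Then comes a reaction energy that comes to 0.0 kcal/mol in electronic energy between the reactant and the product, each at its lowest located minimum at ωB97X-D/6-311+G(d,p)//B3LYP-D3(BJ)/def2-SVP in the gas phase. The list closes with a reaction energy that comes to 0.0 kcal/mol in electronic energy between the reactant and the product, each at its lowest located minimum at ωB97X-D/def2-TZVP//B3LYP-D3(BJ)/def2-SVP in the gas phase.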